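The reaction drawn as `FC(F)C[C:9]#[CH:7].C[BH:3]C>>C[B:3](C)/[CH:7]=[CH:9]/CC(F)F` turns on three bonds: C7-B3 forms, C9-H3 forms and B3-H3 breaks. One of the two molecules is an unbranched chain of four carbons with a triple bond at one end. C7 is the terminal carbon of that triple bond and bears a single hydrogen; C9 is its inner carbon and bears a methylene group. Beyond that methylene group stands the end carbon of the chain, which carries two fluorine atoms and one hydrogen; neither fluorine sits on a reacting atom or on a carbon next to one. The other molecule is dimethylborane: B3 bears two methyl groups and the hydrogen H3. In the product, B3 with its two methyl groups is new on C7, H3 is new on C9, and C7 and C9 are joined by a double bond, drawn in the (E) form. This reaction's class has a card (a summary in numbers, counted over reactions of one class), which rests on 32 reactions of our own computing; each is, as drawn, a hydroboration of an alkyne by a free monomeric borane, boron and hydrogen adding to one side over four centres; these reactions all pair a terminal alkyne with dimethylborane, or methoxyethyne with catecholborane; for each the path counted is the one that forms the new stereogenic double bond in the (E) form. Electronic energies throughout, at ωB97M-V/def2-TZVP//B3LYP-D3(BJ)/def2-SVP in the gas phase; barriers are measured from the separated molecules. The card's barriers have a median of 1.6 kcal/mol; eight of ten lie between 0.0 kcal/mol and 3.4 kcal/mol. How far the median of the others carries as an estimate, the members show: left out in turn and given it, they are missed by 1.6 kcal/mol on the mean; for 84% of them it lies within two kcal/mol. For this reaction the estimate, the median of the other members, is 1.6 kcal/mol. This reaction's barrier from the calculation itself is 2.5 kcal/mol. Against the card's middle eight tenths this barrier lies inside the span. By 0.9 kcal/mol the estimate is too low: a miss smaller than the card's mean error, 1.6 kcal/mol. At the saddle point, in eight of ten of the card's reactions C7-B3 measures between 1.74 Å and 1.82 Å; the card's estimate is 1.77 Å, the calculated length 1.75 Å; in eight of ten of the card's reactions C9-H3 measures between 1.85 Å and 1.97 Å; the card's estimate is 1.87 Å, the calculated length 1.84 Å; in eight of ten of the card's reactions B3-H3 measures between 1.23 Å and 1.25 Å; the card's estimate is 1.25 Å, the calculated length 1.25 Å.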